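`CC(=O)[N-:7]/[N+:6](C)=[N:5]/C(F)(F)F.FC(F)(F)[C:9]#[CH:3]>>CC(=O)[N:7]1[N:6](C)[N:5](C(F)(F)F)[CH:3]=[C:9]1C(F)(F)F`

`CC(=O)[N-:7]/[N+:6](C)=[N:5]/C(F)F.FC(F)(F)[C:9]#[CH:3]>>CC(=O)[N:7]1[N:6](C)[N:5](C(F)F)[CH:3]=[C:9]1C(F)(F)F`

Taken from left to right as drawn, the one reaction is a 1,3-dipolar cycloaddition of an azimine to an alkyne and so is the other.

The one change between the two structures is the group on N5: trifluoromethyl in the trifluoromethyl member, difluoromethyl in the difluoromethyl member, where a hydrogen stands in place of one fluorine. On the left-hand side of each reaction stand two separate molecules. One is the azimine, a chain of three nitrogens: N7 carries an acetyl group and the negative charge, N6 carries a methyl group and the positive charge, and N5 is double-bonded to N6. The other is the alkyne, with a hydrogen on C3 and a trifluoromethyl group on C9. On the right-hand side of each reaction stands one molecule, a five-membered ring of N7, N6, N5, C3 and C9, which carries no formal charges. The right-hand side has two bonds that the left-hand side lacks: N5-C3 and N7-C9. No bond between these ring atoms is gone outright. N5-N6 drops to a single bond, and C3-C9 drops to a double bond. The changed group sits directly on N5 on both sides, an atom whose bonds change. N6 is a neighbour of N5 on both sides, and C3 is a neighbour of N5 on the right-hand side. There, N7 and C9 are each two bonds away from N5.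

Only the kind of energy changes; level and medium stay B3LYP-D3(BJ)/def2-SVP and the gas phase; either member's reaction energy is a difference between the separate, relaxed molecules of the two sides: right-hand side less left-hand side; the structures of reactants and products were optimised once, at B3LYP-D3(BJ)/def2-SVP, and their harmonic frequencies come from that level too; lower means further towards the negative; at 1.0 kcal/mol or less apart, two reaction energies are too close to call; free energy is meant at 298.15 K, with each molecule as an ideal gas at 1 atm; both reactions join two molecules into one; the entropy lost with the free motion of two molecules enters only the free energy, with a plus sign.

For the reaction energy in electronic energy the calculation returns -69.0 kcal/mol for the trifluoromethyl member and -72.5 kcal/mol for the difluoromethyl member, so that the difluoromethyl member lies 3.5 kcal/mol lower.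

The trifluoromethyl member has a reaction energy of -51.3 kcal/mol in free energy, the difluoromethyl member one of -55.4 kcal/mol; the difluoromethyl member's reaction energy is the lower of the two, by 4.1 kcal/mol.

The difference, the difluoromethyl member's reaction energy less the trifluoromethyl member's, is itself a reaction energy: that of a formal exchange, the difluoromethyl member's reaction run forwards and the trifluoromethyl member's run backwards.

The step from electronic energy to free energy changes the reaction energy of the trifluoromethyl member by +17.7 kcal/mol and that of the difluoromethyl member by +17.1 kcal/mol; that takes the difference from -3.5 kcal/mol to -4.1 kcal/mol: a change of 0.6 kcal/mol.

From 377 reactions of this class 570 pairs were formed and counted: the median shift of a reaction energy is 17.1 kcal/mol in size, the median change of a difference 0.7 kcal/mol; eight in ten differences change by 1.3 kcal/mol or less; a lower member can be named in electronic energy in 447 pairs: in free energy the same member is lower in 418, the other in 1, and the call is too close in 28; this pair was itself counted.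

Looking ahead to the next pair of this class, no correction is applied: the difference in electronic energy is taken over in free energy, and eight times out of ten that misses by 1.3 kcal/mol or less; the lower member stays the lower in 418 of 447 pairs that can be ranked; one reaction energy alone shifts by 17.1 kcal/mol in the median, at least double the 0.7 kcal/mol of a difference; the 1.3 kcal/mol reflects how the differences scatter, not how accurate the harmonic treatment is.

This pair's own difference changes by 0.6 kcal/mol between the two settings, within the rule's 1.3 kcal/mol; the ranking is the same both times: the difluoromethyl member lies lower in electronic energy and in free energy.

How often such an estimate holds was counted on some computed cases of the class; for further cases it may hold less often.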